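`[H]/N=[CH:1]\[CH:5](O)[CH2:2][NH2:9]`

In step 1 N9-C1 forms and C5-C1 and C2-N9 break. What that leaves behind can be read from the drawings. The starting molecule is `[H]/N=C\C(O)CN`, or with labels on the reacting atoms `[H]/N=[CH:1]\[CH:5](O)[CH2:2][NH2:9]`. C1 is the imine carbon; it is attached to C5, the carbon that bears the hydroxyl group; C5 is attached to the methylene carbon C2; and C2 bears the amino nitrogen N9. In the reactant the four labelled atoms stand in an open row, with C1 and N9 as its two termini. A bond between the termini makes the row into a ring of four atoms, and this is the shape that the reacting atoms have at the saddle point. Of the four sides of that ring, N9-C1 is the new bond, C5-C1 and C2-N9 break, and C5-C2 rises to a double bond. The two breaking bonds share no atom, and with both of them gone the ring divides into two parts.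

The product side accordingly holds two molecules, `C=CO` and `[H]/N=C\N`. The former, `O[CH:5]=[CH2:2]`, is an enol: C5 keeps its hydroxyl group and is joined to C2 by a double bond. The latter, `[H]/N=[CH:1]\[NH2:9]`, is an amidine: C1 keeps its imine nitrogen and bears N9 as its amino group. Read between the two sides of this step, the amino group stands on C2 in the reactant and on C1 in the product, and the skeleton of three carbons has been divided into a two-carbon unit and a one-carbon unit. No bond to hydrogen is among those that change.

How far has each of these bonds come at the saddle point? One remark on terms: the charges are IAO charges and the bond orders are of Wiberg's kind, in the IAO basis, at B3LYP-D3(BJ)/def2-SVP on the data set's geometries. The optimised saddle-point structure has lengths of 1.53 Å for N9-C1 and 1.80 Å for C5-C1 and 1.97 Å for C2-N9 at the saddle point of step 1. For the three bonds that form or break, the calculation finds an N9-C1 bond order of 0.87, a C5-C1 bond order of 0.59 and a C2-N9 bond order of 0.48. The carbon-carbon bond that becomes the enol's double bond comes with a C5-C2 bond order of 1.21.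

An atom keeps its label through the whole chain. Among like atoms of a molecule, which one carries a label on is our convention, no finding.

In step 2 C2-C1 and C5-N9 form and C1-N9 breaks. The reactant side is the pair just described, `[CH2:2]=[CH:5]O` and `[H]/N=[CH:1]\[NH2:9]`. By its label, N9 comes into this step as the amino nitrogen on C1, and C2 as the methylene carbon of the enol's double bond. The reacting atoms form a ring of four atoms at this saddle point as well, made up of the enol's two carbons and of the amidine's C1 and N9. In that ring C2-C1 and C5-N9 are the new bonds, C1-N9 breaks, and C5-C2 drops to a single bond. The new bonds join each carbon of the enol to one atom of the amidine bond that is lost: the methylene carbon to the amidine carbon, the hydroxyl-bearing carbon to the amino nitrogen. The product is one molecule, `[H]/N=C\CC(N)O`, with labels `[H]/N=[CH:1]\[CH2:2][CH:5](O)[NH2:9]`. In it C1, with its imine nitrogen, is attached to C2; C2 is attached to C5; and C5 bears both the hydroxyl group and N9. In the product C1 and N9 are no longer bonded, and the two-carbon unit stands between them.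

Which of the two new bonds has come further at the saddle point, and how much of the amidine bond is left there? The computed structure shows lengths of 1.72 Å for C2-C1 and 2.00 Å for C5-N9 and 1.56 Å for C1-N9 at the saddle point of step 2. In bond orders this saddle point has a C2-C1 bond order of 0.70, a C5-N9 bond order of 0.44 and a C1-N9 bond order of 0.81. The enol's carbon-carbon bond carries a C5-C2 bond order of 1.14.

The first and last structures of this chain of steps are isomers, each with an imine, a hydroxyl group and an amino group. From the first structure to the last, by the labels: C2-C1 and C5-N9 are there at the end and were not at the start; C5-C1 and C2-N9 were there at the start and are not at the end; N9-C1 forms and breaks again on the way. Is there another chain of steps between these two isomers, one that keeps the molecule whole? The data at hand give no answer.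

How high does this chain of steps stand at each of its points? What is given here are electronic energies, without zero-point or thermal corrections, at B3LYP-D3/TZVP in the gas phase, and a barrier counts from the side before its step, each molecule optimised on its own. Bond orders and charges are ours, at B3LYP-D3(BJ)/def2-SVP on the RGD1 data set's geometries; the energies, at B3LYP-D3/TZVP, are the set's own; it tied each saddle point to its reaction by a trained classifier and reports no path followed from any of them at a DFT level. This chain is our joining of separate entries of the data set: one entry's product side is the next entry's reactant side, and its energies in the two entries agree within 0.05 kcal/mol. Whether a molecule would take this road is not something that the numbers say. Step by step, in kcal/mol from the starting molecule, a minus sign for below: barrier 71.5, saddle point 71.5, products 12.3; barrier 55.3, saddle point 67.6, product -4.1. On the two barriers: judged by electronic energy, step 1 is the slowest step of this chain: its barrier, 71.5 kcal/mol, is the largest, and it is also the largest rise to any later saddle point. As for the top of the profile, the highest point of this chain is the saddle point of step 1, 71.5 kcal/mol above the starting molecule. Of the other saddle point the calculation says that the saddle point of step 2 lies 67.6 kcal/mol above the starting molecule: the products of step 1 lie 12.3 kcal/mol above the starting molecule, and step 2's barrier of 55.3 kcal/mol comes on top of that. As to the last structure: the end of this chain lies 4.1 kcal/mol below the starting molecule.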